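In `N[CH:4]=[CH2:9]` an amino group sits on C4, and C9 is an unsubstituted methylene end. In `N=[C:7]=[O:1]` the carbon C7 stands between O1 and an imino nitrogen that bears one hydrogen.

Which bonds must change to reach `[H]/N=[C:7]1\[O:1][CH:4](N)[CH2:9]1`? C7-C9 forms and C4-O1 forms, so a ring closes. C4-C9 drops to a single bond, and C7-O1 drops to a single bond. The double bond from C7 to nitrogen stays as drawn and ends up outside the ring, while the amino group remains on C4, next to the ring oxygen.

What does the saddle point look like? The reacting atoms O1, C4, C9 and C7 form a ring of four atoms there. The saddle point and the minima on both sides were optimised at B3LYP-D3(BJ)/def2-SVP; every other level enters as a single point on those geometries.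

How high is the climb, and how does the number move when the level is changed? A convention is needed for that: energies are given in electronic energy at B3LYP-D3(BJ)/def2-SVP in the gas phase, unless something else is named, and a barrier is counted from the separated molecules.

What do the three levels give for the barrier? According to the calculation, with the saddle point and the minima on both sides kept as optimised at B3LYP-D3(BJ)/def2-SVP, the barrier in electronic energy above the separated molecules in the gas phase comes to 29.9 kcal/mol at B3LYP/def2-SVP, 27.2 kcal/mol at M06-2X/def2-TZVP and 26.1 kcal/mol at B3LYP-D3(BJ)/def2-SVP.

What does the dispersion term contribute within the one functional? The calculation finds that at B3LYP-D3(BJ)/def2-SVP, in electronic energy, the D3(BJ) dispersion term lowers the barrier, counted from the separated molecules, by 3.8 kcal/mol.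

What does the change of functional and basis set do to the number? Here the calculation finds that going from B3LYP-D3(BJ)/def2-SVP to M06-2X/def2-TZVP//B3LYP-D3(BJ)/def2-SVP, in electronic energy in the gas phase, raises the barrier, counted from the separated molecules, by 1.2 kcal/mol.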